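Look at what stays the same in both reactions, and begin with the phenoxy member as drawn: `C[C:2]#[N+:10][CH-:9][C:5](Oc1ccccc1)=[C:7](C)[CH3:3]>>C/[CH:2]=[N:10]/[CH:9]=[C:5](/Oc1ccccc1)[C:7](C)=[CH2:3]`. The cyano member carries the same labels: `C[C:2]#[N+:10][CH-:9][C:5](C#N)=[C:7](C)[CH3:3]>>C/[CH:2]=[N:10]/[CH:9]=[C:5](/C#N)[C:7](C)=[CH2:3]`. Follow the chain of the reactant with your finger. C2 is joined to N10, N10 to C9, C9 to C5, C5 to C7 and C7 to C3, and C3 carries H3. N10 has a formal plus charge and C9 a formal minus charge. What happens in the step? H3 leaves C3 and lands on C2: H3-C3 breaks and H3-C2 forms, one bond each. In the same step, as drawn, C3-C7 rises to a double bond, C5-C9 rises to a double bond, C7-C5 drops to a single bond and C2-N10 drops from a triple to a double bond. The formal charges are gone in the product. All of that is common to both reactions.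

What differs, then? One group: phenoxy in one member, cyano in the other. Where does it sit? On C5, an atom that holds neither of the two bonds to H3. From C5 you count two bonds to C3, and three bonds to C2 by way of C9 and N10. That leaves you three open questions. What does the swap do to the barrier? What does it do to the position of H3 between C3 and C2? And what does it do to the end of the step?

Energies now. Unless something else is named, an energy here is an electronic energy at ωB97M-V/def2-TZVP on geometries from B3LYP-D3(BJ)/def2-SVP in the gas phase and a barrier is counted from the reactant at its lowest located minimum. In the calculation, from the phenoxy member to the cyano member the barrier in electronic energy above the reactant at its lowest located minimum at ωB97M-V/def2-TZVP//B3LYP-D3(BJ)/def2-SVP in the gas phase goes down by 1.9 kcal/mol, from 15.9 kcal/mol to 14.0 kcal/mol.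

Next, the transition states. The bond orders are of Wiberg's kind, in the IAO basis, at B3LYP-D3(BJ)/def2-SVP. The bond to ask about now is H3-C3, then H3-C2. Where does H3 stand in the phenoxy member? H3-C3 at the transition state of the phenoxy member, 1.29 Å, is shorter than H3-C2, 1.45 Å, and H3-C3 and H3-C2 are about equally far along at the transition state of the phenoxy member. And in the cyano member? H3-C2 at the transition state of the cyano member, 1.44 Å, is longer than H3-C3, 1.30 Å, and at the transition state of the cyano member, H3-C3 and H3-C2 are about equally far along.

Now set the two members side by side. The two members are about the same in the H3-C2 distance, the H3-C3 distance, the mean share of their change in bond order that the two forming and breaking bonds have made and the synchronicity, all at the transition state. Where on the path does the saddle point stand? The transition state is central in both members.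

Where does the step end? The reaction energy in electronic energy between the reactant and the product, each at its lowest located minimum at ωB97M-V/def2-TZVP//B3LYP-D3(BJ)/def2-SVP in the gas phase for the phenoxy member, -25.8 kcal/mol, and that for the cyano member, -26.0 kcal/mol, are about the same.

And the barrier at the level that supplied the geometries? The barrier in electronic energy above the reactant at its lowest located minimum at B3LYP-D3(BJ)/def2-SVP in the gas phase for the cyano member, 12.1 kcal/mol, is lower than that for the phenoxy member, 13.4 kcal/mol.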